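At the transition state of this ring closure, how far has each of the two new bonds come?

The step as drawn: `C=C[C:9]#[N+:8][O-:3].C[CH:6]=[O:1]>>C=C[C:9]1=[N:8][O:3][C@@H:6](C)[O:1]1`. The step drawn here, read from left to right, is a 1,3-dipolar cycloaddition of a nitrile oxide to a carbonyl group. Partner A is `C=C[C:9]#[N+:8][O-:3]`, which bears O3, N8 and C9, and partner B is `C[CH:6]=[O:1]`, which bears O1 and C6.

Reading the drawing: partner A is a short chain, with a vinyl group on C9, a triple bond from C9 to the positively charged N8, and a negatively charged O3 at the end. Partner B has C6 carrying a methyl group and a hydrogen, with a double bond to O1. Two bonds form, C9-O1 and O3-C6, and the product is a ring of five atoms: C9, N8, O3, C6 and O1. No bond breaks outright. C9-N8 is drawn triple on the left and double on the right, and O1-C6 drops to a single bond. The vinyl group stays on C9 and the methyl group stays on C6, right next to the action.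

That leaves several things open. How long are the new bonds at the saddle point? Where does it lie between the two ends? Which partner gives electrons? What does the bending cost?

Start with geometry. The optimised transition state has 1.97 Å for C9-O1 and 2.11 Å for O3-C6 at the transition state. For comparison, the finished ring has C9-O1 measuring 1.36 Å at the product end of the path and O3-C6 measuring 1.43 Å.

Now the bonding itself: the bond orders are of Wiberg's kind, in the IAO basis and the charges are IAO charges, at B3LYP-D3(BJ)/def2-SVP. At the saddle point the new bonds carry a bond order of 0.30 for C9-O1 at the transition state and a bond order of 0.31 for O3-C6. The two drawn multiple bonds carry a bond order of 2.08 for C9-N8 and a bond order of 1.56 for O1-C6. On average the two forming bonds stand at 31% of their change in bond order. At the transition state, O3-C6 and C9-O1 are about equally far along. This is an early transition state, and along the path the bonds change in one stage.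

Next, the direction of electron flow between the partners. Partner A has given up 0.06 e of charge at the transition state, and partner B has taken up 0.06 e of charge at the transition state.

On to energies. Here the level is ωB97M-V/def2-TZVP//B3LYP-D3(BJ)/def2-SVP in the gas phase, energies are told in electronic energy and a barrier is measured from the complex of the two partners, save where something else is named. How high is the climb? The calculation gives a barrier of 16.8 kcal/mol in electronic energy above the complex of the two partners at ωB97M-V/def2-TZVP//B3LYP-D3(BJ)/def2-SVP in the gas phase.

And what does it cost to bend each partner into shape? The electronic distortion energy of partner B at B3LYP-D3(BJ)/def2-SVP in the gas phase, 5.1 kcal/mol, is smaller than that of partner A, 24.1 kcal/mol. The 24.1 kcal/mol of electronic energy to distort partner A, the 5.1 kcal/mol of electronic energy to distort partner B and the electronic interaction energy of -20.8 kcal/mol between them add up to the barrier of 8.4 kcal/mol in electronic energy above the separated molecules at B3LYP-D3(BJ)/def2-SVP in the gas phase.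

Where does the step end? The path closes with a reaction energy that comes to -35.8 kcal/mol in electronic energy between the minima at the two ends of the path at ωB97M-V/def2-TZVP//B3LYP-D3(BJ)/def2-SVP in the gas phase.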